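Student: Which of the four ways through this rearrangement has which barrier, and what goes along with it?

Start with what the drawing shows. The reactant `Clc1ccc([C@@H:9]([O:7][CH:6]=[CH2:5])[CH:4]=[CH2:8])cc1` has an ether oxygen, O7, joined on one side to a vinyl group, C6 and C5, and on the other to C9. C9 bears a hydrogen, the para-chlorophenyl ring and a second vinyl group, C4 and C8. The chlorine sits at the opposite end of the ring from C9. Written out, the reaction is `Clc1ccc([C@@H:9]([O:7][CH:6]=[CH2:5])[CH:4]=[CH2:8])cc1>>Clc1ccc(/[CH:9]=[CH:4]/[CH2:8][CH2:5][CH:6]=[O:7])cc1`. The bond C5-C8 forms and the bond O7-C9 breaks. C6-O7 rises to a double bond, which gives the aldehyde, and C9-C4 rises to a double bond next to the aryl ring. C5-C6 drops to a single bond, and C4-C8 drops to a single bond. All four paths change these same bonds, and in each the reacting atoms form a ring of six atoms at the transition state. The paths go by the shape of that ring and by the alkene that results: boat E-alkene, boat Z-alkene, chair Z-alkene and chair E-alkene. The E product is `O=CCC/C=C/c1ccc(Cl)cc1` and the Z product is `O=CCC/C=C\c1ccc(Cl)cc1`.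

From the structures alone, the forecaster reasoned that a chair should avoid the eclipsing and flagpole contacts of a boat. It reasoned that the aryl group on C9 would prefer to point outward from the ring in either shape, and that this arrangement would lead to the E alkene. The forecaster judged that an inward aryl group in a chair should cost somewhat less than the boat shape itself, since the remainder of the chair would stay staggered. The boat to the Z alkene was expected to carry both penalties.

To put numbers on this, energies are given in electronic energy at ωB97M-V/def2-TZVP//B3LYP-D3(BJ)/def2-SVP in the gas phase, unless something else is named, and a barrier is counted from the reactant at its lowest located minimum. On the ranking, the blind forecast that the barriers would rise in the order the chair E-alkene path, the chair Z-alkene path, the boat E-alkene path and the boat Z-alkene path holds: in rising order of the barrier in electronic energy above the reactant at its lowest located minimum at ωB97M-V/def2-TZVP//B3LYP-D3(BJ)/def2-SVP in the gas phase: the chair E-alkene path, 30.3 kcal/mol; the chair Z-alkene path, 31.7 kcal/mol; the boat E-alkene path, 35.1 kcal/mol; the boat Z-alkene path, 36.4 kcal/mol. Among the two chairs, the chair E-alkene path is favoured over the chair Z-alkene path, of the paths computed, and the barrier in electronic energy above the reactant at its lowest located minimum at ωB97M-V/def2-TZVP//B3LYP-D3(BJ)/def2-SVP in the gas phase of the chair Z-alkene path lies 1.4 kcal/mol above that of the chair E-alkene path. Across the two shapes, the barrier in electronic energy above the reactant at its lowest located minimum at ωB97M-V/def2-TZVP//B3LYP-D3(BJ)/def2-SVP in the gas phase of the boat E-alkene path lies 4.8 kcal/mol above that of the chair E-alkene path.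

Next, how far have the two bonds come at each saddle point? For this, the bond orders are of Wiberg's kind, in the IAO basis, at B3LYP-D3(BJ)/def2-SVP. In the boat to the E alkene, O7-C9 has made 63% of its change in bond order at the transition state of the boat E-alkene path, while C5-C8 has made 20% of its change in bond order. In the boat to the Z alkene, O7-C9 has made 61% of its change in bond order at the transition state of the boat Z-alkene path and C5-C8 has made 25% of its change in bond order. For the chair to the Z alkene, O7-C9 has made 57% of its change in bond order at the transition state of the chair Z-alkene path and C5-C8 has made 27% of its change in bond order. For the chair to the E alkene, O7-C9 has made 57% of its change in bond order at the transition state of the chair E-alkene path and C5-C8 has made 24% of its change in bond order. As to position along the way, the transition state is central in all four paths.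

The products come next, and the calculation orders them in rising order of the reaction energy in electronic energy between the separate, relaxed molecules of the two sides at ωB97M-V/def2-TZVP//B3LYP-D3(BJ)/def2-SVP in the gas phase: the boat E-alkene path, -19.7 kcal/mol, and the chair E-alkene path, -19.7 kcal/mol, about the same; the boat Z-alkene path, -18.0 kcal/mol, and the chair Z-alkene path, -18.0 kcal/mol, about the same. Does the reaction energy go along with the barrier here?

Among the four paths, in three of the four pairs that differ in both, the lower barrier in electronic energy above the reactant at its lowest located minimum at ωB97M-V/def2-TZVP//B3LYP-D3(BJ)/def2-SVP in the gas phase goes with the lower reaction energy between the separate, relaxed molecules of the two sides, in the other one with the higher; in two further pairs the barrier differs though the reaction energy does not.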